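`C[CH2:3][OH:5].C1COC(C[CH:2]=[O:6])O1>>C[CH:3]=[O:5].C1COC(C[CH2:2][OH:6])O1`

`C[CH2:3][OH:5].c1cc(C[CH:2]=[O:6])ccn1>>C[CH:3]=[O:5].c1cc(C[CH2:2][OH:6])ccn1`

Read from left to right, both reactions drawn here are of one class: each is an uncatalysed transfer of two hydrogens from an alcohol to a carbonyl group.

One group is swapped between the two structures and everything else stays: the 1,3-dioxolan-2-yl member has a saturated five-membered ring holding two oxygens, and the 4-pyridyl member has a six-membered pyridine ring holding one nitrogen. In each member one partner is ethanol, and the other is an aldehyde with C2 as its carbonyl carbon and O6 as its carbonyl oxygen. In ethanol, C3 carries O5, H3 is on C3 and H5 is on O5. Both members make and break the same bonds. H3-C2 forms and H5-O6 forms; H3-C3 breaks and O5-H5 breaks. C3-O5 rises to a double bond, and C2-O6 drops to a single bond. The swapped group touches none of these atoms. It hangs on a methylene carbon bonded to C2, so one carbon stands between the group and C2. In the 1,3-dioxolan-2-yl member the point of attachment is the ring carbon between the two oxygens; in the 4-pyridyl member it is the ring carbon opposite the nitrogen. Ethanol ends up as acetaldehyde in both members. The aldehyde ends up as a primary alcohol, with the former H3 on C2, the former H5 on O6 and the ring still in place.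

Both members' barriers are counted from the separated molecules; electronic energy and the gas phase hold for every barrier here; which barrier is the lower is said only for gaps over 1.0 kcal/mol; one set of geometries, from B3LYP-D3(BJ)/def2-SVP, serves both levels.

For the 1,3-dioxolan-2-yl member the barrier at B3LYP-D3(BJ)/def2-SVP is 17.1 kcal/mol, for the 4-pyridyl member it is 18.3 kcal/mol, a gap of 1.2 kcal/mol with the 1,3-dioxolan-2-yl member as the lower.

At B3LYP-D3(BJ)/def2-TZVP the barrier is 22.7 kcal/mol for the 1,3-dioxolan-2-yl member and 23.0 kcal/mol for the 4-pyridyl member; at 0.3 kcal/mol apart the two are too close to call.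

The barriers move by +5.6 kcal/mol for the 1,3-dioxolan-2-yl member and by +4.7 kcal/mol for the 4-pyridyl member between B3LYP-D3(BJ)/def2-SVP and B3LYP-D3(BJ)/def2-TZVP: the gap (the 4-pyridyl member's barrier less the 1,3-dioxolan-2-yl member's) goes from +1.2 kcal/mol to +0.3 kcal/mol and so moves by 0.9 kcal/mol.

Among 250 counted pairs that 226 reactions of the class form, a single barrier moves by a median of 5.5 kcal/mol, the gap of a pair by a median of 0.4 kcal/mol, signs left aside; eight of ten gaps keep within 0.8 kcal/mol; among the 136 pairs with a called gap at B3LYP-D3(BJ)/def2-SVP the order is the same at B3LYP-D3(BJ)/def2-TZVP for 104, the other way round for none and too close to call for 32; this pair is one of those counted.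

Where a further pair of the class comes in, take the gap at B3LYP-D3(BJ)/def2-SVP as the estimate of the gap at B3LYP-D3(BJ)/def2-TZVP, usually to within 0.8 kcal/mol; a single barrier is another matter: its median move, 5.5 kcal/mol, is at least twice the gap's, 0.4 kcal/mol; what is counted is how the change of level carries through a pair, not the error of either level.

Worked on this pair: a move of 0.9 kcal/mol, beyond the 0.8 kcal/mol that eight of ten keep; the pair's order, called at B3LYP-D3(BJ)/def2-SVP, comes too close to call at B3LYP-D3(BJ)/def2-TZVP.

How often such an estimate holds was counted on some computed cases of the class; for further cases it may hold less often.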